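How far does the barrier of this step depend on the method of calculation, and what does the step do to its atoms?

Start from the groups that sit on and next to the reacting atoms, in the step as drawn: `CNC(=O)[C@H:7]([CH3:9])[O:1][C:8](SC)=[S:6]>>CNC(=O)[CH:7]=[CH2:9].CS[C:8](=[O:1])[SH:6]`. The step drawn here, read from left to right, is a Chugaev elimination.

In the reactant, C7 is a stereocentre. It bears one hydrogen, the oxygen O1, the methyl carbon C9 and a carbonyl carbon, and that carbonyl carbon belongs to an amide group whose nitrogen carries a methyl group and a hydrogen. H9 is one of the three hydrogens on C9, and C9 bears nothing else apart from its link to C7. O1 joins C7 to C8. Besides O1, C8 carries a methylthio group and the sulfur S6, drawn with a double bond to C8. Read along the reacting atoms and the chain runs H9, C9, C7, O1, C8, S6, with hydrogen at one end and sulfur at the other. The amide group and the methylthio group stay as drawn on both sides of the arrow.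

At the saddle point these reacting atoms form a ring of six atoms. Two bonds break, H9-C9 and C7-O1, and H9-S6 forms. C9-C7 rises to a double bond, which gives one product, the methylamide of acrylic acid: C7 now bears one hydrogen and the amide group, C9 is a methylene end, and the stereocentre is gone. In the other product, O1-C8 rises to a double bond and C8-S6 drops to a single bond, with S6 now carrying the former H9.

Counted from the reactant at its lowest located minimum: electronic energies, gas phase, geometries from B3LYP-D3(BJ)/def2-SVP throughout. This step's barrier is 45.1 kcal/mol at M06-2X/def2-TZVP and 43.9 kcal/mol at ωB97M-V/def2-TZVP: it moves by -1.2 kcal/mol. In its class, 105 steps computed alike, the same change comes to -1.6 kcal/mol in the median and to between -2.0 kcal/mol and -1.1 kcal/mol in eight of ten: this step lies inside that span. In eight of ten or more of these steps the class's median, added to the barrier at M06-2X/def2-TZVP, gave the barrier at ωB97M-V/def2-TZVP to within 0.5 kcal/mol: on a next step of the class computed alike allow for that much. For this step too the sum came within the allowance: 43.5 kcal/mol, 0.4 kcal/mol from its barrier at ωB97M-V/def2-TZVP; without the median added the miss is 1.2 kcal/mol; this step is itself among the 105 steps counted.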